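`CO[C:9]1=[CH:8][C@@H:4]2[C:2](=O)[O:3][C@H:11]1[C:6](OC)=[C:7]2C>>CO[c:9]1[cH:8][cH:4][c:7](C)[c:6](OC)[cH:11]1.O=[C:2]=[O:3]`

`CO[C:9]1=[CH:8][C@@H:4]2[C:2](=O)[O:3][C@H:11]1[C:6](C(F)(F)F)=[C:7]2C>>CO[c:9]1[cH:8][cH:4][c:7](C)[c:6](C(F)(F)F)[cH:11]1.O=[C:2]=[O:3]`

Taken from left to right as drawn, the one reaction is a retro-Diels-Alder loss of carbon dioxide from the bicyclic adduct of a 2-pyrone and an alkyne and so is the other.

The single change between the two structures is the group on C6: a methoxy group in the methoxy member, a trifluoromethyl group in the trifluoromethyl member. On the left-hand side of each reaction stands one bicyclic molecule, a six-membered carbon ring spanned by a bridge of two atoms. The bridge consists of the carbonyl carbon C2 and the ring oxygen O3; it ties C4 through C2 and C11 through O3. The carbon ring holds two double bonds, C8-C9 and C7-C6. On the right-hand side of each reaction stand two molecules: a substituted benzene ring, built from those six carbons, and carbon dioxide, built from C2, O3 and the carbonyl oxygen. Two bonds break, C4-C2 and C11-O3, and the bridge is gone. No pair of atoms is bonded on the right-hand side that was apart on the left-hand side. O3-C2 rises to a double bond, and C4-C8, C4-C7, C9-C11 and C11-C6 gain double-bond character as bonds of the benzene ring. C8-C9 and C7-C6, drawn double on the left-hand side, become bonds of that ring as well. On the left-hand side the changed group stands on C6, one end of C7-C6 and C11-C6, next to C11, which is an end of a breaking bond, and two bonds from C4. On the right-hand side it stands on the benzene ring at C6, between C11 and C7.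

A reaction energy is, for both members, the difference between the separate, relaxed molecules of the two sides, left-hand side subtracted from right-hand side; structures are not part of the comparison: reactants and products are the gas-phase ones in both media; lower means further towards the negative; at 1.0 kcal/mol or less apart, two reaction energies are too close to call; neither the kind of energy nor the level changes: each number is an electronic reaction energy at B3LYP-D3(BJ)/def2-SVP. The methoxy member's reaction energy in the gas phase amounts to -48.5 kcal/mol, the trifluoromethyl member's to -44.2 kcal/mol, so that the methoxy member lies 4.3 kcal/mol lower. In a conductor-like polarizable continuum model of acetonitrile, -45.4 kcal/mol is computed as the reaction energy of the methoxy member, -41.1 kcal/mol as that of the trifluoromethyl member; the difference comes to 4.3 kcal/mol, and the lower value belongs to the methoxy member. Subtracting the methoxy member's reaction energy from the trifluoromethyl member's gives the energy of a formal exchange: the trifluoromethyl member's reaction forwards, the methoxy member's backwards. From the gas phase to the conductor-like model of acetonitrile, +3.1 kcal/mol is the shift of the methoxy member's reaction energy and +3.1 kcal/mol that of the trifluoromethyl member's; the difference is +4.3 kcal/mol both times: unchanged to the tenth. For 326 pairs from 245 reactions of the class, 0.3 kcal/mol is the median size of a difference's change, 3.1 kcal/mol that of a reaction energy's shift; in eight pairs out of ten the change is 0.5 kcal/mol or less; a lower member can be named in the gas phase in 247 pairs: in the conductor-like model of acetonitrile the same member is lower in 234, the other in none, and the call is too close in 13; this pair is part of that count. For a pair of the class that was not counted, the difference in the gas phase is kept as the estimate in the conductor-like model of acetonitrile, with 0.5 kcal/mol either way covering eight cases out of ten; the lower member stays the lower in 234 of 247 pairs that can be ranked; one reaction energy alone shifts by 3.1 kcal/mol in the median, at least double the 0.3 kcal/mol of a difference; the accuracy of the continuum model is not what these counts test. In this pair the difference is the same to the tenth at both settings, within the rule's 0.5 kcal/mol; the methoxy member stays the lower member, in the gas phase and in the conductor-like model of acetonitrile.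

How often such an estimate holds was counted on some computed cases of the class; for further cases it may hold less often.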